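At the reactant end of the path stand two separate molecules. One is the diazo compound `[CH2:8]=[N+:5]=[N-:9]`: the carbon C8 is doubly bonded to the central nitrogen N5, which is doubly bonded in turn to the terminal nitrogen N9. N5 carries the formal positive charge and N9 the formal negative charge. The other molecule is the alkene `COC(OC)[CH:1]=[C:3](C)C`: C1 and C3 share the double bond, C1 carries a hydrogen and a dimethoxymethyl group, and C3 carries two methyl groups.

The step as drawn is `[CH2:8]=[N+:5]=[N-:9].COC(OC)[CH:1]=[C:3](C)C>>COC(OC)[C@@H:1]1[CH2:8][N:5]=[N:9][C:3]1(C)C`. The step drawn here, read from left to right, is a 1,3-dipolar cycloaddition of a diazo compound to an alkene.

Two bonds form, C8-C1 and N9-C3. C8-N5 drops to a single bond, and C1-C3 drops to a single bond as well. N5-N9 is drawn double on both sides of the arrow. The drawn product, `COC(OC)[C@@H:1]1[CH2:8][N:5]=[N:9][C:3]1(C)C`, holds a five-membered ring made of C1, C8, N5, N9 and C3. In that ring C1 still bears the dimethoxymethyl group, C3 still bears the two methyl groups, and C8 is a methylene carbon. What the drawings leave open is how high the path climbs and where on it the transition state stands.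

Two conventions govern the figures of this discussion. Here energies are given in electronic energy at B3LYP-D3(BJ)/def2-SVP in the gas phase and a barrier is counted from the complex of the two partners, unless something else is named. Likewise, charges are IAO charges and bond orders are Wiberg bond orders in the IAO basis.

The atoms to look at are C8 and C1 in one pair, N9 and C3 in the other: the point at 4% of the stretch of the path in which the bonds change has an electronic energy at B3LYP-D3(BJ)/def2-SVP in the gas phase of 13.1 kcal/mol above the complex of the two partners, with 2.64 Å for C8-C1 (bond order 0.06), 2.62 Å for N9-C3 (0.05).

Attention then turns to the saddle point, where the reacting atoms C1, C3, C8, N5 and N9 form a ring of five atoms. Where along the stretch does this transition state lie? The transition state comes at 35% of the stretch of the path in which the bonds change. How high does it stand? In the calculation, the climb comes out as a 20.9 kcal/mol barrier at B3LYP-D3(BJ)/def2-SVP in the gas phase, in electronic energy, above the complex of the two partners, with a 22.9 kcal/mol barrier at ωB97M-V/def2-TZVP//B3LYP-D3(BJ)/def2-SVP in the gas phase, in electronic energy, above the complex of the two partners beside it. Judged by the two new bonds, C8-C1 and N9-C3, is this transition state early or late? Early or late is judged here by the bond orders: on average the two forming bonds have come 31% of their way at the transition state (early under 40%, late over 60%), which makes it early; the place on the way, in per cent of the stretch, is a second measure. The path runs in one stage.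

The atoms to watch once again are those of the two new bonds, C8 with C1 and N9 with C3: the point at 99% of the stretch of the path in which the bonds change has an electronic energy at B3LYP-D3(BJ)/def2-SVP in the gas phase of 21.1 kcal/mol below the complex of the two partners, with 1.58 Å for C8-C1 (bond order 0.96), 1.65 Å for N9-C3 (0.87). The point at 99% of that stretch is not the path's end: its energy stands 6.5 kcal/mol above the minimum at the product end of the path. The calculation assigns the step a -27.6 kcal/mol reaction energy at B3LYP-D3(BJ)/def2-SVP in the gas phase, in electronic energy, between the minima at the two ends of the path. On the same geometries the more reliable ωB97M-V/def2-TZVP gives this step a reaction energy of -35.3 kcal/mol.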